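Here is the step as a bench chemist would draw it: `c1(ccc(cc1)C(Nc1nc(-c2nccnc2)c(c(O)n1)Cl)=O)-[c:11]1[n:3][n:1][c:9](C)[n:10][n:8]1.[CH:6]1CC[CH:7]=1>>c1cc(ccc1C(=O)Nc1nc(c(c(O)n1)Cl)-c1nccnc1)[C@@:11]12[N:8]=[N:10][C@:9](C)([N:1]=[N:3]2)[C@H:7]2CC[C@@H:6]12`

Read left to right, the step is a cycloaddition of an alkene to a tetrazine, as far as the bicycle that still holds nitrogen.

The substrate's central ring has six atoms, four of them nitrogen. The two ring carbons sit opposite each other. C9 carries a methyl group. C11 carries a benzene ring, and para to that link stands an amide. The amide nitrogen bears a pyrimidine ring with a hydroxyl group, a chlorine and a pyrazine ring on it. The cyclobutene is a four-membered ring with one double bond. That double bond joins C6 and C7.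

Two bonds form, C11-C6 and C9-C7. In the product, C6-C7 is a single bond, and C9 and C11 are each tied to four neighbours. N10-N8 and N3-N1 are double bonds there, and C9-N10, C9-N1, N8-C11 and C11-N3 are single bonds.

The forecaster had the drawings, the changing bonds, the method and what was asked, but no number. The forecaster reasoned that the tetrazine ring would take up electrons strongly at C9 and C11 from the filled orbital of the alkene. The forecaster judged the cyclobutene a weak donor that should cost less to distort than an ordinary alkene. It reasoned that the methyl group would make the ring a slightly poorer acceptor and that the aryl group would offset this. A substituent on each ring carbon should add a small penalty. The forecaster guessed a barrier from these points.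

The forecaster expected long forming bonds at the transition state because the step should give off energy. It reasoned that the aryl group on C11 would lose conjugation with the ring as C11 pyramidalizes. C9 should pyramidalize more easily with only its small methyl group. The forecaster concluded that C9-C7 should be somewhat shorter than C11-C6 and guessed a length for each.

Now the calculation.

OrbMol v2 (a neural network potential) gave both energies and geometries. The potential approximates ωB97M-V with def2-TZVPD. A small network taught on like steps at the potential's target DFT level corrected both geometries and energies.

Energies are gas-phase electronic energy, counted from the separated molecules.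

Compare the two drawn sides: the calculation shows an energy of reaction of -29.9 kcal/mol between the separate, relaxed molecules of the two sides. Between them stands the saddle point, with an 8.4 kcal/mol barrier. The blind guess of 9.0 kcal/mol for the barrier came out 0.6 kcal/mol too high. The path started from one initial conformer.

Next, a look at the bonds in that saddle point. GFN2-xTB provided charges and Wiberg bond orders. The nitrogen pairs of the ring show a bond order of 1.54 for N10-N8 at the saddle and a bond order of 1.55 for N3-N1. On the side of C11 the ring has a bond order of 1.23 for N8-C11 and a bond order of 1.22 for C11-N3. On the side of C9 it has a bond order of 1.23 for C9-N10 and a bond order of 1.22 for C9-N1. The alkene of the cyclobutene shows a bond order of 1.51 for C6-C7.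

That leaves the two new bonds. The saddle point shows a bond order of 0.28 for C11-C6 and a bond order of 0.32 for C9-C7. For comparison, the finished bonds come out with C11-C6 at 1.55 Å at the product end of the path and C9-C7 at 1.54 Å at the product end of the path.

Now the lengths at the saddle point. The optimised structure shows C11-C6 of length 2.17 Å in the transition state. The forecast of 2.28 Å for C11-C6 proved 0.11 Å too long. The same structure has C9-C7 measuring 2.11 Å in the transition structure. The guess of 2.20 Å for C9-C7 lay 0.09 Å too long.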